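`[CH:7]#[N+:5][O-:2].c1ccc(/[CH:3]=[N:1]/C2CC2)cc1`

The bonds of this step change in a ring of five atoms, C7, N5, O2, C3 and N1, and the reaction as drawn is `[CH:7]#[N+:5][O-:2].c1ccc(/[CH:3]=[N:1]/C2CC2)cc1>>c1ccc([C@H:3]2[O:2][N:5]=[CH:7][N:1]2C2CC2)cc1`. As drawn, from left to right, this step is a 1,3-dipolar cycloaddition of a nitrile oxide to an imine. Partner A is `[CH:7]#[N+:5][O-:2]`, which bears O2, N5 and C7, and partner B is `[CH:3](=[N:1]\C1CC1)/c1ccccc1`, which bears N1 and C3. Two bonds form: C7-N1 joins the carbon of partner A to the nitrogen of partner B, and O2-C3 joins the oxygen of partner A to the carbon of partner B. C7-N5, a triple bond as drawn, is a double bond in the product, and N1-C3 drops to a single bond. The reacting atoms carry few groups: C7 bears a hydrogen, C3 bears a hydrogen and the phenyl group, and N1 bears the cyclopropyl group. Three questions stay open from the drawing. How long are the new bonds at the transition state? Which partner gives electrons? What does it cost to bend each partner into shape?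

The optimised saddle point has a single imaginary frequency of 436i cm-1 and shows 2.00 Å for C7-N1 and 2.49 Å for O2-C3 at the transition state. The closed ring has a C7-N1 distance of 1.38 Å at the product end of the path and an O2-C3 distance of 1.43 Å. To follow the bonds along the path, note that by bond order is meant the Wiberg bond order in the IAO basis, by charge the IAO charge, at B3LYP-D3(BJ)/def2-SVP. In the calculation, C7-N1 has made 32% of its change in bond order at the transition state, and O2-C3 has made 16% of its change in bond order. The two forming bonds have made 24% of their change in bond order on average, and this is an early transition state. Among the bonds already present, the structure has C7-N5 with a bond order of 2.12 at the transition state, N1-C3 with a bond order of 1.62 and N5-O2 with a bond order of 1.39.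

As for the electrons, partner B has given up 0.10 e of charge at the transition state, and partner A has taken up 0.10 e of charge at the transition state. On the orbital side, the gap from the HOMO of partner B to the LUMO of partner A at B3LYP-D3(BJ)/def2-SVP, 6.7 eV, is larger than the gap from the HOMO of partner A to the LUMO of partner B at B3LYP-D3(BJ)/def2-SVP, 6.2 eV.

The energies come next, and the level is ωB97M-V/def2-TZVP//B3LYP-D3(BJ)/def2-SVP in the gas phase, the energies are given in electronic energy and a barrier is counted from the separated molecules, unless something else is named. Bending the two molecules into their shapes at the saddle point has a price: the electronic distortion energy of partner A at B3LYP-D3(BJ)/def2-SVP in the gas phase, 19.8 kcal/mol, is larger than that of partner B, 3.6 kcal/mol. Contact between the partners brings an electronic interaction energy of -13.2 kcal/mol between the two distorted partners at the transition state at B3LYP-D3(BJ)/def2-SVP in the gas phase. How high is the climb for the whole step? The calculation gives a barrier that comes to 13.7 kcal/mol in electronic energy above the separated molecules at ωB97M-V/def2-TZVP//B3LYP-D3(BJ)/def2-SVP in the gas phase. And where does the step end? Computed for the complete ring closure is a reaction energy that comes to -42.2 kcal/mol in electronic energy between the separate, relaxed molecules of the two sides at ωB97M-V/def2-TZVP//B3LYP-D3(BJ)/def2-SVP in the gas phase.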